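The groups at the reacting atoms can be read off the reaction as drawn, `C[C@@H:7]1[O:8][CH:6]=[C:2]1c1ncco1>>C/[CH:7]=[C:2](\c1ncco1)[CH:6]=[O:8]`. As drawn, from left to right, this step is a four-electron ring opening of a 2H-oxete. The reactant is built on a four-membered ring of three carbons and one oxygen, with one double bond inside the ring. The ring atoms are C2, C6, O8 and C7: C2 is doubly bonded to C6 and singly bonded to C7, and O8 bridges C6 and C7. C2 carries an oxazole ring, a five-membered ring of three carbons, one nitrogen and one oxygen, attached through the carbon that lies between its nitrogen and its oxygen. None of the bonds of this oxazole ring is among those that change. C6 carries one hydrogen, and its neighbours in the ring are C2 and O8. C7 is the saturated ring carbon: it holds a methyl group and one hydrogen, and it is a stereocentre with the configuration drawn. O8 has no substituent, and its two bonds both lie in the ring. All four bonds of the four-membered ring change. O8-C7 breaks, which opens the ring. O8-C6 rises to a double bond, C2-C7 rises to a double bond, and C6-C2 drops to a single bond. The methyl group, the hydrogens on C6 and C7 and the oxazole ring stay on the atoms that bear them. The product is an open-chain unsaturated aldehyde with C6 as its carbonyl carbon; C7 is no longer a stereocentre, and the methyl group and the oxazole ring stand cis across the new C2-C7 double bond. In this class one molecule passes through the saddle point; level, geometries and harmonic frequencies: B3LYP-D3(BJ)/def2-SVP; an ideal gas, 298.15 K, 1 atm; barriers count from the reactant at its lowest located minimum. From electronic to Gibbs free energy a barrier adds three changes: zero-point energy, thermal enthalpy, and entropy times minus the temperature. This reaction's barrier: 21.6 kcal/mol in electronic energy, 19.5 kcal/mol in free energy; the correction is -2.1 kcal/mol. One molecule keeps its translation and nearly all its rotation: the entropy term alone comes to -0.3 kcal/mol. 212 reactions counted for the class: a median correction of -1.9 kcal/mol, four in five between -2.6 kcal/mol and -1.0 kcal/mol; here it lies inside that range. Among these reactions a correction of -1.9 kcal/mol brought the electronic barrier to the one in free energy, within a margin of 0.9 kcal/mol, in at least four cases in five. What the median correction gives here, 19.7 kcal/mol, misses the computed 19.5 kcal/mol by 0.2 kcal/mol: inside the margin.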